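`C/[N:9]=[CH:3]/[O:1][c:6]1ccccn1`

Two bonds are at stake in this step, C6-N9 and C6-O1, and you can read both off the drawing: `C/[N:9]=[CH:3]/[O:1][c:6]1ccccn1>>C[N:9]([CH:3]=[O:1])[c:6]1ccccn1`. The step drawn here, read from left to right, is a Chapman rearrangement. What do you have on the left? An imidate. C3 carries one hydrogen and stands between O1 and N9, and N9 bears a methyl group. O1 links C3 to C6, and C6 is a carbon of a pyridine ring, the one right beside the ring nitrogen. What do you have on the right? A formamide, with a methyl group and a pyridine ring on its nitrogen. Which bond is new on the product side? C6-N9 forms. Which one is gone? C6-O1 breaks, and the ring carbon C6 passes from O1 to N9. What happens between O1, C3 and N9? O1-C3 rises to a double bond, and C3-N9 drops to a single bond. Now look at each reacting atom on the right. N9 has three carbon partners: the methyl carbon, C3 and C6. O1 is a carbonyl oxygen bonded to C3 alone, and C3 with its hydrogen and O1 makes up a formyl group on N9. C6 has the ring nitrogen as one neighbour and N9 as another.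
The geometries come from B3LYP-D3(BJ)/def2-SVP and stay the same at both levels; the comparison is of electronic energies in the gas phase; reaction energies are differences between the reactant and the product, each at its lowest located minimum. The reaction energy of this step is -21.7 kcal/mol at M06-2X/def2-TZVP, -22.1 kcal/mol at ωB97M-V/def2-TZVP: a shift of -0.4 kcal/mol. Within the class, over 151 counted steps, the shift has a median of -1.2 kcal/mol, eight of ten from -1.7 kcal/mol to -0.7 kcal/mol; this step is among those counted and lies over that span. As to a further step of the class, the estimate of the reaction energy at ωB97M-V/def2-TZVP is the value at M06-2X/def2-TZVP less 1.2 kcal/mol, usually to within 0.5 kcal/mol (how far that span reaches from its median); such a margin covers the move from one level to the other and says nothing of the error left at the second. On this step: -21.7 kcal/mol less 1.2 kcal/mol gives -22.9 kcal/mol; the calculation at ωB97M-V/def2-TZVP has -22.1 kcal/mol, a gap of 0.8 kcal/mol, outside the margin.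

How often such an estimate holds was counted on some computed cases of the class; for further cases it may hold less often.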